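The forecaster could see only the drawing of the step, `C[C:6](C)=[N+:4]=[N-:5].Clc1cccc(C[C:1]#[CH:2])c1>>C[C:6]1(C)[N:4]=[N:5][CH:2]=[C:1]1Cc1cccc(Cl)c1`, along with the bonds that change and the level of the calculation. Every energy, length and charge stayed hidden from it. As drawn, from left to right, this step is a 1,3-dipolar cycloaddition of a diazo compound to an alkyne. Partner A is `C[C:6](C)=[N+:4]=[N-:5]`, which bears N4, N5 and C6, and partner B is `[CH:2]#[C:1]Cc1cccc(Cl)c1`, which bears C1 and C2.

Take the drawing atom by atom. In partner A, C6 carries two methyl groups and is joined to N4, and N5 stands at the end of the chain. In partner B, C1 carries a benzyl group with a chlorine at the meta position of its ring, and C2 is the terminal alkyne carbon with its one hydrogen. Two new bonds have to form, C6-C1 and N5-C2, and they close a five-membered ring of C6, N4, N5, C2 and C1. C6-N4 drops to a single bond. C1-C2 stays in the ring as a double bond, N4 and N5 end up joined by a double bond, and C6 keeps both methyl groups.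

The forecaster reasoned that the two methyl groups on C6 should push up the filled orbital of the diazo unit and make the step easier. It expected the alkyne to be only weakly activated, which should work the other way. From these two effects it reasoned toward one figure for the barrier. On the geometry, the forecaster expected C6-C1 to be the shorter of the two forming bonds at the saddle point. It thought N5-C2 should be somewhat longer, and it judged that the difference should stay moderate. The forecaster assumed the step to be strongly exothermic and concluded that the transition state should be early.

Now to the optimised saddle point. It has a single imaginary frequency of 447i cm-1, and the path runs in one stage. The structure places C6-C1 at 2.33 Å at the transition state. The forecast of 2.25 Å for C6-C1 turned out 0.08 Å too short, which counts as a hit. At N5 the calculation has N5-C2 at 2.26 Å. The forecast of 2.45 Å for N5-C2 turned out 0.19 Å too long. The guess that C6-C1 would be the shorter of the two forming bonds did not hold. For scale, the finished ring has C6-C1 at 1.51 Å at the product end of the path and N5-C2 at 1.43 Å.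

Next comes the question of how far the bonds have travelled. Charges are IAO charges and bond orders are Wiberg bond orders in the IAO basis, at B3LYP-D3(BJ)/def2-SVP. The two new contacts carry a bond order of 0.27 for C6-C1 at the transition state and a bond order of 0.27 for N5-C2. Among the bonds already present, the same structure has a bond order of 1.28 for C6-N4, a bond order of 2.56 for C1-C2 and a bond order of 2.27 for N4-N5. C6-C1 stands at 28% of its change in bond order, and N5-C2 stands at 25% of its change in bond order. As for where the saddle point sits on the path, the blind forecast that the transition state would be early holds: the transition state is early.

That leaves the energy. Unless something else is named, barriers are counted from the complex of the two partners and given in electronic energy, in the gas phase, at ωB97M-V/def2-TZVP//B3LYP-D3(BJ)/def2-SVP. The whole step has a reaction energy that comes to -54.1 kcal/mol in electronic energy between the minima at the two ends of the path at ωB97M-V/def2-TZVP//B3LYP-D3(BJ)/def2-SVP in the gas phase. Bending the two molecules into their saddle-point shapes has its price, and the electronic distortion energy of partner B at B3LYP-D3(BJ)/def2-SVP in the gas phase, 11.2 kcal/mol, is smaller than that of partner A, 15.8 kcal/mol. The contact between the bent molecules brings an electronic interaction energy of -17.6 kcal/mol between the two distorted partners at the transition state at B3LYP-D3(BJ)/def2-SVP in the gas phase. Solvent comes in next. Going from the gas phase to the SMD (solvation model based on density) continuum model of acetonitrile at B3LYP-D3(BJ)/def2-SVP, in electronic energy, raises the barrier, counted from the separated molecules, by 1.7 kcal/mol. For the other solvent, going from the gas phase to the SMD (solvation model based on density) continuum model of toluene at B3LYP-D3(BJ)/def2-SVP, in electronic energy, raises the barrier, counted from the separated molecules, by 1.5 kcal/mol. Back in the gas phase, the climb from the complex is the figure a chemist wants. The barrier in electronic energy above the complex of the two partners in the gas phase, always with the saddle point and the minima on both sides as optimised at B3LYP-D3(BJ)/def2-SVP, comes to 18.7 kcal/mol at B3LYP-D3(BJ)/def2-SVP, 21.2 kcal/mol at M06-2X/def2-TZVP, 17.4 kcal/mol at PBE0-D3(BJ)/def2-SVP, 20.3 kcal/mol at ωB97X-D/6-311+G(d,p) and 19.4 kcal/mol at ωB97M-V/def2-TZVP. The blind forecast of 15.0 kcal/mol for the barrier in electronic energy above the complex of the two partners at ωB97M-V/def2-TZVP//B3LYP-D3(BJ)/def2-SVP in the gas phase turned out 4.4 kcal/mol too low.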